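`C[C@@H:8]1[CH:4]=[C:1](Oc2ccccc2)[CH2:2][S:5]1(=O)=O`

Which bonds have to change, among C8-S5, C2-S5, C8-C4, C1-C2 and C4-C1, in `C[C@@H:8]1[CH:4]=[C:1](Oc2ccccc2)[CH2:2][S:5]1(=O)=O>>C/[CH:8]=[CH:4]\[C:1](Oc1ccccc1)=[CH2:2].O=[S:5]=O`?

The step drawn here, read from left to right, is a cheletropic loss of sulfur dioxide from a 3-sulfolene to a diene.

What is the starting molecule? It is a five-membered ring of four carbons and one sulfur, closed in the order S5, C2, C1, C4, C8 and back to S5. S5 bears two oxygens, each doubly bonded to it. C2 is a methylene group. C1 and C4 share the one double bond of the ring. C4 carries one hydrogen. C1 carries a phenoxy group, joined through its oxygen. C8 carries one hydrogen and a methyl group, and it is the one stereocentre of the molecule.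

Which bonds are lost? C8-S5 breaks and C2-S5 breaks. These are the two bonds that tie the sulfur into the ring, one on each side of it, so the ring opens. S5 keeps both of its oxygens and becomes sulfur dioxide.

Does any pair of atoms become newly bonded? None does. The four carbons C8, C4, C1 and C2 remain connected in that order, and the change among them lies in the order of their bonds.

What is new in the carbon product? C8-C4 rises to a double bond, C1-C2 rises to a double bond, and C4-C1 drops to a single bond. The product is an open-chain diene. Its double bond at C8 is drawn cis, with the methyl group on C8 and C1 on C4 on the same side. C2 is now a terminal methylene group, and the stereocentre at C8 is gone.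

B3LYP-D3(BJ)/def2-SVP for energies, geometries and harmonic frequencies alike, an ideal gas at 298.15 K and 1 atm; in this class one molecule passes through the saddle point, and barriers count from the reactant at its lowest located minimum.

From electronic to Gibbs free energy a barrier adds three changes: zero-point energy, thermal enthalpy, and entropy times minus the temperature.

20.6 kcal/mol in electronic energy, 17.7 kcal/mol in free energy: a correction of -2.9 kcal/mol.

By itself the entropy term is -1.1 kcal/mol: on one molecule's way to the saddle point, translation and nearly all rotation stay as they were.

Four in five of 488 counted reactions of the class show a correction from -3.3 kcal/mol to -1.8 kcal/mol, median -2.6 kcal/mol; here it lies inside that range.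

A margin of 0.8 kcal/mol around the electronic barrier less 2.6 kcal/mol took in at least four in five of these reactions: keep it for a further reaction.

What the median correction gives here, 18.0 kcal/mol, misses the computed 17.7 kcal/mol by 0.3 kcal/mol: inside the margin. With the geometries unchanged, a better level, ωB97M-V/def2-TZVP, gives this step an electronic barrier of 35.6 kcal/mol.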